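The forecaster could see the drawn structures and the list of bonds that change, but it could see no computed number. The step as drawn is `C[Si](C)(C)[C@H:4]1[C:9](=O)[CH:1]=[C:3]1Br>>C[Si](C)(C)/[CH:4]=[C:3](\Br)[CH:1]=[C:9]=O`. The reactant holds a four-membered ring. In that ring, C4 carries the trimethylsilyl group and one hydrogen and is joined to C9, the carbonyl carbon, and to C3, which bears the bromine. C1 stands between C9 and C3 and carries one hydrogen. Reading the two sides against each other, C9-C4 breaks, C9-C1 rises to a double bond, C3-C4 rises to a double bond, and C1-C3 drops to a single bond. The carbon-oxygen double bond stays in place.

The step drawn here, read from left to right, is an electrocyclic ring opening of a cyclobutenone to a vinylketene.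

The forecaster reasoned that the groups at the breaking bond would set the barrier. It judged the trimethylsilyl group on C4 to be a strong donor through its long, polarizable bond to carbon. The forecaster expected that group to rotate outward, away from the ketene end. It reasoned that the filled bonding orbital of the group would mix into the developing pi system and lower the barrier. The forecaster thought that the bromine on C3 would lower the barrier slightly through stabilization of the forming diene. The forecaster argued that the carbonyl group would ease the opening because the ketene would emerge from a carbon-oxygen pi bond already present. The forecaster concluded that the barrier would lie clearly below that of an unsubstituted cyclobutenone. The forecaster pictured C9-C4 as stretched at the transition state, with the rotation partly complete and the forming diene partly planar. Therefore the forecaster expected a central transition state.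

The energies come next. For what follows, unless something else is named, an energy here is an electronic energy with zero-point energy at ωB97M-V/def2-TZVP on geometries from B3LYP-D3(BJ)/def2-SVP in the gas phase, and a barrier is counted from the reactant at its lowest located minimum. The computed balance of the whole step is a reaction energy of -2.6 kcal/mol in electronic energy with zero-point energy between the separate, relaxed molecules of the two sides at ωB97M-V/def2-TZVP//B3LYP-D3(BJ)/def2-SVP in the gas phase. For the climb to the saddle point, the calculation has this result: with the saddle point and the minima on both sides kept as optimised at B3LYP-D3(BJ)/def2-SVP, the barrier in electronic energy with zero-point energy above the reactant at its lowest located minimum in the gas phase comes to 20.9 kcal/mol at B3LYP-D3(BJ)/def2-SVP, 20.8 kcal/mol at B3LYP-D3(BJ)/6-31G(d), 26.9 kcal/mol at ωB97X-D/def2-SVP, 25.1 kcal/mol at ωB97X-D/def2-TZVP and 24.6 kcal/mol at ωB97M-V/def2-TZVP. The blind forecast of 24.0 kcal/mol for the barrier in electronic energy with zero-point energy above the reactant at its lowest located minimum at ωB97M-V/def2-TZVP//B3LYP-D3(BJ)/def2-SVP in the gas phase was 0.6 kcal/mol too low, which counts as a hit.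

Continuum media offer a further look at the same climb. Going from the gas phase to the SMD (solvation model based on density) continuum model of acetonitrile at B3LYP-D3(BJ)/def2-SVP, in electronic energy, raises the barrier, counted from the reactant at its lowest located minimum, by 1.7 kcal/mol. Going from the gas phase to the SMD (solvation model based on density) continuum model of toluene at B3LYP-D3(BJ)/def2-SVP, in electronic energy, raises the barrier, counted from the reactant at its lowest located minimum, by 1.2 kcal/mol.

The structure of the saddle point is the remaining question, beginning with the length of the breaking bond. The optimised structures have C9-C4 at 1.57 Å at the reactant end of the path and C9-C4 at 2.13 Å at the transition state. The forecast of 2.10 Å for C9-C4 was 0.03 Å too short, which counts as a hit.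

The electron count on the atoms of that bond can be followed as well. Charges are IAO charges and bond orders are Wiberg bond orders in the IAO basis, at B3LYP-D3(BJ)/def2-SVP. The carbonyl carbon carries 0.39 e on C9 at the reactant end of the path and 0.41 e on C9 at the transition state. Its partner in the breaking bond carries -0.44 e on C4 at the reactant end of the path and -0.52 e on C4 at the transition state.

How the four bonds move relative to one another is the last matter. Along the path the bonds change in one stage. The saddle point has C9-C4 with a bond order of 0.41 at the transition state, next to C9-C1 with a bond order of 1.31. Around the rest of the chain stand C3-C4 with a bond order of 1.32 and C1-C3 with a bond order of 1.42. C9-C4 has made 58% of its change in bond order. As to where the saddle point lies on the path, the blind forecast that the transition state would be central holds: the saddle point is central.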